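Between which labelled atoms do bonds have to be made and broken in `CC(C)C[C:3]#[N+:7][N-:1][C:9](C)=[O:4]>>CC(C)C[c:3]1[o:4][c:9](C)[n:1][n:7]1`? As drawn, from left to right, this step is a ring closure of an N-acyl nitrile imine to a 1,3,4-oxadiazole.

One bond forms, C3-O4. The three others that change keep their atoms joined: N1-C9, C3-N7 and C9-O4.

What is the reactant, read along its chain? It is one open molecule, and the five reacting atoms run in the order C3, N7, N1, C9, O4. C3 is joined to N7 by a triple bond, and N7 carries a formal positive charge. N1 carries a formal negative charge and is joined to C9 by a single bond. C9 is a carbonyl carbon: it bears a methyl group and a double bond to O4.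

What sits at the two atoms that are to be joined? C3 bears an isobutyl group, attached through its methylene end. O4 is the end of the chain and bears nothing beyond C9.

How do the other three bonds stand on the two sides of the arrow? C9-O4 drops to a single bond. N1-C9 rises to a double bond. C3-N7 is drawn as a triple bond on the left and as a double bond on the right.

What is new in the product? It holds a five-membered ring of C3, O4, C9, N1 and N7, and both formal charges are gone. C3 now bears the isobutyl group, N7 and O4; C9 bears the methyl group, N1 and O4; the two nitrogens carry no substituent.

Gas phase, electronic energies, barriers from the reactant at its lowest located minimum; the geometries come from B3LYP-D3(BJ)/def2-SVP. At B3LYP-D3(BJ)/def2-SVP this step's barrier is 7.3 kcal/mol, at B3LYP-D3(BJ)/def2-TZVP 6.3 kcal/mol: a move by -1.0 kcal/mol. Eight of ten of the 97 steps of its class computed alike show a move between -0.9 kcal/mol and -0.1 kcal/mol, with a median of -0.2 kcal/mol: this step lies under the lower end of that span. A small median move, -0.2 kcal/mol: what counts on a next step of this class computed alike is the allowance, 0.7 kcal/mol around the barrier at B3LYP-D3(BJ)/def2-SVP with the median added: it held in eight of ten or more of these steps. For this step the sum is 7.1 kcal/mol and the barrier at B3LYP-D3(BJ)/def2-TZVP 6.3 kcal/mol: 0.8 kcal/mol apart, outside the allowance; without the median added the miss is 1.0 kcal/mol; this step is itself among the 97 steps counted.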